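Start with the groups on and next to the reacting atoms in `C[C:8](=[O:6])[C:4](C1CCCC1)=[C:3]=[O:10].FC(F)(F)[CH:7]=[O:1]>>C[C:8]1=[C:4](C2CCCC2)[C:3](=[O:10])[O:1][C@H:7](C(F)(F)F)[O:6]1`. As drawn, from left to right, this step is a [4+2] cycloaddition of an alpha-oxoketene with a carbonyl compound to a 1,3-dioxin-4-one. The left-hand molecule, `C[C:8](=[O:6])[C:4](=[C:3]=[O:10])C1CCCC1`, is a ketene: C3 has double bonds to both C4 and O10. C4 carries a cyclopentyl ring and is joined by a single bond to C8. C8 is a ketone carbon, holding a methyl group and a double bond to O6. Read along the chain, O6, C8, C4 and C3 make a run of four atoms, with double bonds at O6-C8 and C4-C3 and the single bond C8-C4 between them. The partner, `[O:1]=[CH:7]C(F)(F)F`, is an aldehyde: C7 carries one hydrogen and a trifluoromethyl group and has a double bond to O1.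

The new bonds are O6-C7, from one end of the run to the aldehyde carbon, and C3-O1, from the other end to the aldehyde oxygen. Within the run, C8-C4 rises to a double bond, while O6-C8 drops to a single bond and C4-C3 drops to a single bond. C7-O1 drops to a single bond as well. The product carries a six-membered ring of O6, C8, C4, C3, O1 and C7. Its new carbon-carbon double bond bears the methyl group and the cyclopentyl ring, C3 is an ester carbon that still holds O10, and C7 is an acetal carbon, drawn with one defined configuration.

On geometries from B3LYP-D3(BJ)/def2-SVP throughout: electronic energies in the gas phase, with barriers from the complex of the two partners. The two molecules first bind to a complex that lies 2.8 kcal/mol below them at B3LYP/def2-SVP; from the separated molecules the saddle point stands at 6.7 kcal/mol: the barriers here count from the complex, where the climb starts. The depth of the complex is no sharp number here: in a double-zeta basis close partners borrow each other's basis functions, and that lowers both the complex and the transition state by a few kcal/mol against the separated molecules. This step's barrier is 9.5 kcal/mol at B3LYP/def2-SVP and 10.0 kcal/mol at B3LYP-D3(BJ)/def2-SVP: it moves by +0.5 kcal/mol. Among the 248 steps of its class computed alike the median move is -0.7 kcal/mol; between -1.7 kcal/mol and +1.4 kcal/mol lie eight of ten: this step lies inside that span. The barrier at B3LYP/def2-SVP with the class's median added came within 2.1 kcal/mol of the barrier at B3LYP-D3(BJ)/def2-SVP in eight of ten or more of these steps: allow for as much on a next step of the class. This step's own sum, 8.8 kcal/mol, misses its barrier at B3LYP-D3(BJ)/def2-SVP by 1.2 kcal/mol: within the allowance; without the median added the miss is 0.5 kcal/mol; this step is itself among the 248 steps counted.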